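`COC(=O)O[C:8]1=[CH:2][CH:4]=[CH:9][S:7][C:5]1(C)C>>COC(=O)O[C:8](/[CH:2]=[CH:4]\[CH:9]=[S:7])=[C:5](C)C`

`C[C:5]1(C)[CH:8]=[CH:2][CH:4]=[CH:9][S:7]1>>C[C:5](C)=[CH:8]/[CH:2]=[CH:4]\[CH:9]=[S:7]`

One class holds both reactions shown: taken from left to right as drawn, either one is a six-electron ring opening of a 2H-thiopyran, in which the bond from sulfur to the saturated ring carbon breaks, to an open-chain thiocarbonyl compound with a cis middle double bond.

The single change between the two is on C8: the methoxycarbonyloxy member carries the methoxycarbonyloxy group there, bound through an oxygen atom, and the hydrogen member carries a hydrogen atom. Left-hand side, both members: a six-membered ring of one sulfur and five carbons, with two double bonds in it. Within that ring, S7 is bonded to C5 and C9, C5 bears two methyl groups, and the double bonds are C8-C2 and C4-C9. Right-hand side, both members: an open chain running from C5 through C8, C2, C4 and C9 to S7, with sulfur at its end. S7-C5 breaks. S7-C9 rises to a double bond, C5-C8 rises to a double bond, and C2-C4 rises to a double bond. C8-C2 drops to a single bond, and C4-C9 drops to a single bond. The varied group sits on C8 on both sides, directly on an atom whose bonds change: C5-C8 and C8-C2 both end there. C8 is also next to C5, one end of the broken S7-C5 bond.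

Lower means more negative or less positive, and a lower member is named only where the two differ by more than 1.0 kcal/mol; neither the kind of energy nor the medium changes: each number is an electronic reaction energy in the gas phase; both reaction energies are defined alike: the difference between the reactant and the product, each at its lowest located minimum, with the left-hand side subtracted; the same structures, those optimised at B3LYP-D3(BJ)/def2-SVP, are used at both levels.

At B3LYP/def2-SVP, 9.4 kcal/mol is computed as the reaction energy of the methoxycarbonyloxy member, 6.4 kcal/mol as that of the hydrogen member; the hydrogen member's reaction energy is the lower of the two, by 3.0 kcal/mol.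

The methoxycarbonyloxy member's reaction energy at B3LYP-D3(BJ)/def2-SVP amounts to 12.2 kcal/mol, the hydrogen member's to 10.9 kcal/mol: a difference of 1.3 kcal/mol, and the hydrogen member lies lower.

Run the hydrogen member's reaction forwards and the methoxycarbonyloxy member's backwards, on paper: the energy of that exchange is the hydrogen member's reaction energy less the methoxycarbonyloxy member's.

As the level changes, the methoxycarbonyloxy member's reaction energy shifts by +2.8 kcal/mol, the hydrogen member's by +4.5 kcal/mol; the difference was -3.0 kcal/mol and becomes -1.3 kcal/mol: a change of 1.7 kcal/mol.

The count for this class covers 263 pairs built from 242 reactions: the median shift of a reaction energy is 3.0 kcal/mol in size, the median change of a difference 0.3 kcal/mol; eight in ten differences change by 1.5 kcal/mol or less; for the 220 pairs that can be ranked at B3LYP/def2-SVP, the ranking at B3LYP-D3(BJ)/def2-SVP is the same in 215, reversed in none and too close to call in 5; this pair was itself counted.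

Given a further pair from this class, the difference at B3LYP/def2-SVP is kept as the estimate at B3LYP-D3(BJ)/def2-SVP, with 1.5 kcal/mol either way covering eight cases out of ten; in 215 of the 220 ranked pairs the lower member stays the same; the 0.3 kcal/mol of a difference compares with 3.0 kcal/mol for a reaction energy on its own: at least double; the accuracy of either level is not what these counts test.

This pair's own difference changes by 1.7 kcal/mol between the two settings, outside the rule's 1.5 kcal/mol; and the hydrogen member keeps the lower reaction energy from B3LYP/def2-SVP to B3LYP-D3(BJ)/def2-SVP.

How often such an estimate holds was counted on some computed cases of the class; for further cases it may hold less often.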